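As drawn, the reactant `[H]/N=C\[C:8]([C:2]#N)(/[CH:3]=[N:4]/[H])[NH2:7]` has a fully substituted carbon, C8, that bears four groups: the amino nitrogen N7 with its hydrogen H7, the cyano group attached through C2, the imine arm that begins at C3 and ends at N4, and a second imine arm that carries no label and keeps its bonding throughout. The product `[H]/N=C\[C:8]([CH:3]([C:2]#N)[NH2:4])=[N:7]/[H]` has the same skeleton with two groups relocated. The cyano carbon C2 now sits on C3, and the former H7 now sits on N4. Read bond by bond, C3-C2 forms and C8-C2 breaks, N4-H7 forms and N7-H7 breaks, C8-N7 rises to a double bond, and C3-N4 drops to a single bond. The reacting atoms form a ring of six atoms at the transition state.

From the structures alone, the forecaster reasoned that the lone pair on N7 should push toward C8 and release the cyano group toward C3. It reasoned that this shift would leave N7 with an acidic hydrogen and N4 with a basic site, so that the hydrogen transfer should answer to the carbon migration. The forecaster therefore expected a path in two stages through a single transition state, with the carbon reorganisation coming first and the hydrogen shift completing it. Within the hydrogen shift, the bond to N7 was expected to stretch before the new bond to N4 had taken shape. The forecaster thought that coupling the two shifts should cost less than either alone, and it guessed the barrier on that reasoning. The transition state was expected to be central.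

Two conventions are needed to follow the path. For the bonding measures, by bond order is meant the Wiberg bond order in the IAO basis, by charge the IAO charge. For the energies, barriers are counted from the minimum at the reactant end of the path; unless something else is named they are given in electronic energy, in the gas phase, at B3LYP-D3(BJ)/def2-SVP.

The hydrogen H7 and its two nitrogen partners are the place to look on the way up, alongside the two bonds of C2: at 26% of the stretch of the path in which the bonds change the electronic energy at B3LYP-D3(BJ)/def2-SVP in the gas phase is 49.0 kcal/mol above the minimum at the reactant end of the path, with C3-C2 at 2.21 Å (bond order 0.13), N4-H7 at 1.15 Å (0.59), C8-C2 at 1.72 Å (0.66), N7-H7 at 1.54 Å (0.30). The position of the saddle point is the next question, and the transition state lies at 34% of the stretch of the path in which the bonds change. For the climb the calculation gives a barrier of 50.6 kcal/mol in electronic energy above the minimum at the reactant end of the path at B3LYP-D3(BJ)/def2-SVP in the gas phase. A single-point refinement on the same geometry yields a barrier of 53.3 kcal/mol in electronic energy above the minimum at the reactant end of the path at ωB97M-V/def2-TZVP//B3LYP-D3(BJ)/def2-SVP in the gas phase. On the height of the barrier, the blind forecast of 38.0 kcal/mol for the barrier in electronic energy above the minimum at the reactant end of the path at B3LYP-D3(BJ)/def2-SVP in the gas phase lies 12.6 kcal/mol under the calculated value.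

Beyond the saddle point the interest passes to C2 and its distances to C8 and to C3: at 52% of the stretch of the path in which the bonds change the electronic energy at B3LYP-D3(BJ)/def2-SVP in the gas phase is 45.8 kcal/mol above the minimum at the reactant end of the path, with C3-C2 at 2.11 Å (bond order 0.35), N4-H7 at 1.04 Å (0.79), C8-C2 at 2.01 Å (0.25), N7-H7 at 1.91 Å (0.09).

What remains is the sequence of the four bond changes. For the two bonds of the migrating cyano carbon, along the path C8-C2 changes before C3-C2. For the new bond to hydrogen set against the new carbon-carbon bond, along the path C3-C2 lags behind N4-H7. The forecast that the carbon reorganisation would come before the hydrogen shift does not hold. Concerning the two bonds of H7, the blind forecast that N7-H7 would change before N4-H7 along the path does not hold: along the path N7-H7 and N4-H7 change together. The forecast that the path would run in two stages does not hold: the path runs in one stage. As to where the saddle point stands among the bond changes, the forecast that the transition state would be central holds: judged by how far the bond changes have come, the transition state is central.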